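The forecaster thought of charge on seeing `Brc1ccc2ccn(CC[N:9]3CCCN(C4CCCCC4)CC3)c2c1.Fc1ccc([CH2:6][Br:5])cc1>>Fc1ccc([CH2:6][N@+:9]2(CCn3ccc4ccc(Br)cc43)CCCN(C3CCCCC3)CC2)cc1.[Br-:5]`. The change drawn is a halide displacement at carbon by a tertiary amine. What can be read off the drawing? N9 is a nitrogen of a seven-membered ring that holds a second nitrogen bearing a cyclohexyl group, and its third substituent is a two-carbon chain. C6 is the methylene carbon on the fluorinated benzene ring, and it bears Br5. The N9-C6 bond forms and the C6-Br5 bond breaks.

What has to be known? The height of the barrier, and the lengths of those two bonds at the saddle point. The forecaster reasoned that two neutral partners would become an ammonium cation and a bromide anion. It argued that this separation of charge should be costly. What might offset some of that cost? The forecaster reasoned that the benzene ring would overlap with C6 and lower the barrier. It assumed that the para fluorine would have little net effect. The forecaster inferred a figure for the barrier from these points.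

What of the two bonds? The forecaster expected the costly charge separation to leave the departure of bromide advanced, with C6-Br5 stretched beyond its normal length. The forecaster expected N9-C6 to remain longer than the final bond, since the three carbons on N9 should keep it from becoming very short.

How high is the climb, then? The zero is the complex of both partners, with gas-phase electronic energy, where nothing else is named. The energies and structures rest on a neural network potential named OrbMol v2. The computation returns a barrier of 24.2 kcal/mol. The blind forecast of 22.0 kcal/mol for the barrier was 2.2 kcal/mol too low. The barrier belongs to one initial conformer.

How are N9, C6 and Br5 arranged at the saddle point? The computed structure has an angle N9-C6-Br5 of 155° in the transition structure. How much of each bond is present in that geometry? The charges and the Wiberg bond orders are those of GFN2-xTB. The two bonds carry a bond order of 0.34 for N9-C6 in the transition structure and a bond order of 0.46 for C6-Br5.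

Now the lengths. The bromine side opens with C6-Br5 at 1.96 Å at the reactant end of the path, and next to it stands C6-Br5 measuring 2.57 Å at the transition state. The guess of 2.50 Å for C6-Br5 turned out 0.07 Å too short. On the nitrogen side the product has an N9-C6 separation of 1.54 Å at the path's end, and next to it comes N9-C6 measuring 2.01 Å in the transition state. The forecast of 2.10 Å for N9-C6 turned out 0.09 Å too long. The potential imitates ωB97M-V in def2-TZVPD.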